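`CCC[C:4]#[N+:5][CH-:10][C:1](C)=[C:8](C)[CH3:2]`

H2-C4 and H2-C2 are the bonds to make and break in `CCC[C:4]#[N+:5][CH-:10][C:1](C)=[C:8](C)[CH3:2]>>CCC/[CH:4]=[N:5]/[CH:10]=[C:1](/C)[C:8](C)=[CH2:2]`. As drawn, from left to right, this step is a [1,6] shift of hydrogen from a methyl group, cis to the dipole on the far carbon of the vinyl group, to the nitrile carbon of a C-vinyl nitrile ylide, giving a 2-azatriene. Reactant, walking along the chain: C4 has a propyl group and a triple bond to N5, and N5 has the formal plus charge. N5 is singly bonded to C10, a carbon with one hydrogen and the formal minus charge. C10 is joined to C1, which bears a methyl group and is double-bonded to C8. C8 bears two methyl groups, and one of them is C2, the carbon holding H2. H2 passes from C2 to C4, the two ends of the six-atom chain C2, C8, C1, C10, N5, C4. Product side: C4 now has the former H2 and a double bond to N5 in place of the triple bond, and C2 is a methylene end. C2-C8 rises to a double bond, C8-C1 drops to a single bond, and C1-C10 rises to a double bond. N5 and C10 carry no formal charge in the product. A barrier is counted from the reactant at its lowest located minimum; the level is B3LYP-D3(BJ)/def2-SVP throughout, and the kind of energy is electronic; the structures are the gas-phase ones throughout, and a solvent model is laid on them in single-point calculations. This step has a barrier of 11.0 kcal/mol in the gas phase and one of 12.2 kcal/mol in a conductor-like polarizable continuum model of acetonitrile, a shift of +1.2 kcal/mol with the change of medium. In the class as counted, 166 steps, this change of medium moves the barrier by +1.2 kcal/mol in the median; +0.8 kcal/mol to +1.5 kcal/mol covers eight of ten steps; this step belongs to those counted and lies within that span. As for a further step of this class, its barrier in the gas phase plus 1.2 kcal/mol stands for the one in the conductor-like model of acetonitrile, plus or minus 0.4 kcal/mol (so far does the span reach from its median); no error of a continuum model is in that margin, only the spread of the shift. Put to this step, the rule gives 11.0 kcal/mol plus 1.2 kcal/mol, or 12.2 kcal/mol: to the tenth the barrier computed in the conductor-like model of acetonitrile; had nothing been added, 1.2 kcal/mol would lie between the two.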